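Start with the bonds that have to be made and broken in `O=[C:8]=[C:7](F)F.CC(=O)[C:6]#[C:1]C(C)(C)C>>CC(=O)[C:6]1=[C:1](C(C)(C)C)[C:8](=O)[C:7]1(F)F`: C7-C6 and C8-C1 form, and nothing drawn breaks outright. C7-C8 drops to a single bond, and C1-C6, a triple bond on the left, stands as a double bond on the right.

Now read the atoms with me. In `O=[C:8]=[C:7](F)F`, C7 carries the two fluorines and C8 carries the oxygen. In `CC(=O)[C:6]#[C:1]C(C)(C)C`, C6 bears the acetyl group and C1 bears the tert-butyl group, and neither of these two carbons carries a hydrogen. Both partners have two different ends, so the labels matter. The drawing pairs C8 with C1, the carbon with the tert-butyl group, and C7 with C6, the carbon with the acetyl group. Follow the labels round and you go from C6 to C1, on to C8, on to C7 and back to C6. The product `CC(=O)C1=C(C(C)(C)C)C(=O)C1(F)F` holds a four-membered ring. The step drawn here, read from left to right, is a [2+2] cycloaddition of a ketene with an alkyne to a cyclobutenone.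

You have two new bonds to watch, then, and two conventions to settle for the numbers. Unless something else is named, an energy here is an electronic energy at B3LYP-D3(BJ)/def2-SVP in the gas phase and a barrier is counted from the complex of the two partners. The bond orders are of Wiberg's kind, in the IAO basis.

Now walk along the path from the reactant end, with your eye on C7-C6 and C8-C1: once 1% of the stretch of the path in which the bonds change lies behind, the electronic energy at B3LYP-D3(BJ)/def2-SVP in the gas phase has come to 7.2 kcal/mol above the complex of the two partners; C7-C6 measures 2.90 Å (bond order 0.02), C8-C1 measures 2.43 Å (0.09).

Where does the transition state lie? The transition state comes at 14% of the stretch of the path in which the bonds change. How high is it? The climb comes out as a barrier of 9.9 kcal/mol in electronic energy above the complex of the two partners at B3LYP-D3(BJ)/def2-SVP in the gas phase, and beside it stands a barrier of 11.8 kcal/mol in electronic energy above the complex of the two partners at ωB97M-V/def2-TZVP//B3LYP-D3(BJ)/def2-SVP in the gas phase. Is the transition state early or late by the bond orders? The two forming bonds have made 19% of their change in bond order at the transition state, on average: by that measure (under 40% early, over 60% late) it is early; where it lies on the way, in per cent of the stretch, is another measure. Which new bond is further along there? C8-C1 is further along than C7-C6 at the transition state.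

The path runs in two stages through a single transition state, with no minimum between them. Do the two bonds change together, or one after the other? Along the path C7-C6 lags behind C8-C1. At what point of the stretch does each reach the middle of its change? C8-C1 has made half of its change by 20% of the stretch of the path in which the bonds change, and C7-C6 has made half of its change by 74% of that stretch.

Read C7-C6 and C8-C1 once more at the next point: once 25% of the stretch of the path in which the bonds change lies behind, the electronic energy at B3LYP-D3(BJ)/def2-SVP in the gas phase has come to 6.4 kcal/mol above the complex of the two partners; C7-C6 measures 2.69 Å (bond order 0.19), C8-C1 measures 1.64 Å (0.68). The path goes on beyond the point at 25% of that stretch: the energy there is still 73.0 kcal/mol above the minimum at the product end of the path. The calculation gives a reaction energy that comes to -66.6 kcal/mol in electronic energy between the minima at the two ends of the path at B3LYP-D3(BJ)/def2-SVP in the gas phase.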